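Notes to self, nitrone step. Reactant end of the path: two separate molecules, with nothing between them bonded yet. The step as drawn: `CC[N+:6](=[CH2:3])[O-:8].CO[C:9](C)=[CH2:4]>>CC[N:6]1[CH2:3][CH2:4][C@@:9](C)(OC)[O:8]1`.

The step drawn here, read from left to right, is a 1,3-dipolar cycloaddition of a nitrone to an alkene.

Read the left side atom by atom. In the nitrone, N6 carries the ethyl group and a formal positive charge. It is double-bonded to the methylene carbon C3 and singly bonded to O8, which has a formal negative charge. The atoms taking part on this molecule are C3, N6 and O8. In the alkene, C4 is a methylene end, double-bonded to C9, and C9 holds a methyl group and a methoxy group. The atoms taking part on this molecule are C4 and C9.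

Now the right side. Two bonds form: C3-C4 joins the two methylene carbons, and O8-C9 joins the oxygen to the substituted alkene carbon. That closes a five-membered ring. Going round it: N6 to C3, C3 to C4, C4 to C9, C9 to O8, O8 back to N6. The formal charges are gone. C3-N6 drops to a single bond, and C4-C9 drops to a single bond. N6-O8 is drawn as a single bond on both sides. The ethyl group on N6 and the methyl and methoxy groups on C9 come through as drawn, and C9 is now a stereocentre. The transition state is exo, with methyl as the reference group, and its reacting atoms form a ring of five atoms.

Energies and bond orders come in from here. For these notes, the setting, unless another is named: electronic energy, B3LYP-D3(BJ)/def2-SVP, the gas phase, with a barrier measured from the complex of the two partners. The bond orders are of Wiberg's kind, in the IAO basis and the charges are IAO charges.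

Two atom pairs to watch along the path: C3 with C4, and O8 with C9. The point at 1% of the stretch of the path in which the bonds change has an electronic energy at B3LYP-D3(BJ)/def2-SVP in the gas phase of 5.0 kcal/mol above the complex of the two partners, with 2.74 Å for C3-C4 (bond order 0.06), 2.63 Å for O8-C9 (0.05).

Where does the transition state lie? 42% of the stretch of the path in which the bonds change lies before the transition state. How far have the bond changes come there? Judged by how far the bond changes have come at the transition state, 35% on average (under 40% early, over 60% late), the transition state is early; the per cent of the stretch says where it lies on the way, which is another measure. How high does it stand? The climb comes out as a barrier of 13.8 kcal/mol in electronic energy above the complex of the two partners at B3LYP-D3(BJ)/def2-SVP in the gas phase. Beside it stands a barrier of 17.8 kcal/mol in electronic energy above the complex of the two partners at ωB97M-V/def2-TZVP//B3LYP-D3(BJ)/def2-SVP in the gas phase. The path runs in one stage.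

Back to the new bonds C3-C4 and O8-C9. The point at 99% of the stretch of the path in which the bonds change has an electronic energy at B3LYP-D3(BJ)/def2-SVP in the gas phase of 21.1 kcal/mol below the complex of the two partners, with 1.55 Å for C3-C4 (bond order 0.98), 1.57 Å for O8-C9 (0.84). The point at 99% of that stretch is not the path's end: its energy stands 4.7 kcal/mol above the minimum at the product end of the path. The step has a reaction energy that comes to -25.8 kcal/mol in electronic energy between the minima at the two ends of the path at B3LYP-D3(BJ)/def2-SVP in the gas phase.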